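A: In `C[C@H:5](F)[CH2:9][O:1][CH:6]=[O:7]>>C[C:5](F)=[CH2:9].[O:1]=[CH:6][OH:7]`, H5-O7 forms, while H5-C5 and C9-O1 break. C5 carries the methyl group, the fluorine and H5; C9 is the methylene carbon joined to O1; C6 holds O1 and the carbonyl oxygen O7.

B: And the bonds that stay in place?

A: C5-C9 rises to a double bond, O1-C6 rises to a double bond, and C6-O7 drops to a single bond. The ends are `[CH2:9]=[C:5](C)F` and `[O:1]=[CH:6][OH:7]`. At the transition state, H5, C5, C9, O1, C6 and O7 form a ring of six atoms.

A: As drawn, from left to right, this step is an ester pyrolysis (syn elimination of an acid from a carboxylic or carbonic ester).

B: Which number is the barrier of this saddle point? What does each kind of energy do to it? Do the level and the medium move it?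

A: Start with the convention. Barriers are counted from the reactant at its lowest located minimum; unless something else is named they are given in electronic energy, in the gas phase, at ωB97M-V/def2-TZVP//B3LYP-D3(BJ)/def2-SVP. The calculation finds a barrier in electronic energy above the reactant at its lowest located minimum at ωB97M-V/def2-TZVP//B3LYP-D3(BJ)/def2-SVP in the gas phase that comes to 58.8 kcal/mol.

B: And once zero-point energy goes in?

A: The step then has a barrier in electronic energy with zero-point energy above the reactant at its lowest located minimum at ωB97M-V/def2-TZVP//B3LYP-D3(BJ)/def2-SVP in the gas phase that comes to 53.8 kcal/mol.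

B: Enthalpy?

A: Here the saddle point stands at a barrier in enthalpy above the reactant at its lowest located minimum at ωB97M-V/def2-TZVP//B3LYP-D3(BJ)/def2-SVP in the gas phase that comes to 53.9 kcal/mol.

B: What exactly is the free energy of activation?

A: It is the height of the saddle point over the reactant once the thermal motions of both, at a chosen temperature and standard state, are counted in. For this step the calculation has a barrier in free energy (harmonic, 1 atm) above the reactant at its lowest located minimum at ωB97M-V/def2-TZVP//B3LYP-D3(BJ)/def2-SVP in the gas phase that comes to 54.1 kcal/mol.

B: Does the treatment of the low modes matter?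

A: The alternative treatment gives a barrier in free energy (low modes after Grimme, 1 atm) above the reactant at its lowest located minimum at ωB97M-V/def2-TZVP//B3LYP-D3(BJ)/def2-SVP in the gas phase that comes to 53.8 kcal/mol.

B: And the standard state?

A: The other standard state gives a barrier in free energy (harmonic, 1 M) above the reactant at its lowest located minimum at ωB97M-V/def2-TZVP//B3LYP-D3(BJ)/def2-SVP in the gas phase that comes to 54.1 kcal/mol. With both choices made, the step has a barrier in free energy (low modes after Grimme, 1 M) above the reactant at its lowest located minimum at ωB97M-V/def2-TZVP//B3LYP-D3(BJ)/def2-SVP in the gas phase that comes to 53.8 kcal/mol.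

B: Now hold the geometries and swap the functional. What comes out?

A: With the saddle point and the minima on both sides kept as optimised at B3LYP-D3(BJ)/def2-SVP, the barrier in electronic energy above the reactant at its lowest located minimum in the gas phase comes to 53.8 kcal/mol at B3LYP-D3(BJ)/def2-SVP, 56.0 kcal/mol at PBE0-D3(BJ)/def2-SVP, 58.1 kcal/mol at ωB97X-D/6-311+G(d,p), 59.1 kcal/mol at ωB97X-D/def2-SVP and 58.8 kcal/mol at ωB97M-V/def2-TZVP.

B: How does each compare with the level of the geometry itself?

A: Take them in turn. In electronic energy in the gas phase, the change from B3LYP-D3(BJ)/def2-SVP to PBE0-D3(BJ)/def2-SVP//B3LYP-D3(BJ)/def2-SVP raises the barrier, counted from the reactant at its lowest located minimum, by 2.2 kcal/mol. Next, in electronic energy in the gas phase, the change from B3LYP-D3(BJ)/def2-SVP to ωB97X-D/6-311+G(d,p)//B3LYP-D3(BJ)/def2-SVP raises the barrier, counted from the reactant at its lowest located minimum, by 4.3 kcal/mol. Then, in electronic energy in the gas phase, the change from B3LYP-D3(BJ)/def2-SVP to ωB97X-D/def2-SVP//B3LYP-D3(BJ)/def2-SVP raises the barrier, counted from the reactant at its lowest located minimum, by 5.3 kcal/mol.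

B: And the medium?

A: There are four continuum treatments to go through. Going from the gas phase to a conductor-like polarizable continuum model of acetonitrile at B3LYP-D3(BJ)/def2-SVP, in electronic energy, moves the barrier, counted from the reactant at its lowest located minimum, by 0.2 kcal/mol, which counts as about the same. Next, going from the gas phase to the SMD (solvation model based on density) continuum model of acetonitrile at B3LYP-D3(BJ)/def2-SVP, in electronic energy, moves the barrier, counted from the reactant at its lowest located minimum, by 0.2 kcal/mol, which counts as about the same. Then, going from the gas phase to a conductor-like polarizable continuum model of toluene at B3LYP-D3(BJ)/def2-SVP, in electronic energy, moves the barrier, counted from the reactant at its lowest located minimum, by 0.1 kcal/mol, which counts as about the same. Finally, going from the gas phase to the SMD (solvation model based on density) continuum model of toluene at B3LYP-D3(BJ)/def2-SVP, in electronic energy, moves the barrier, counted from the reactant at its lowest located minimum, by 0.2 kcal/mol, which counts as about the same.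

B: Where does the step lead?

A: The path has a 9.6 kcal/mol reaction energy in electronic energy between the minima at the two ends of the path at B3LYP-D3(BJ)/def2-SVP in the gas phase. The step has a 10.2 kcal/mol reaction energy in electronic energy between the minima at the two ends of the path at ωB97M-V/def2-TZVP//B3LYP-D3(BJ)/def2-SVP in the gas phase.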